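`N#CCC[C@:9]1([Cl:5])[N:6]=[N:7]1`

Which bonds have to be made and broken between C9, N6 and N7 in `N#CCC[C@:9]1([Cl:5])[N:6]=[N:7]1>>N#CCC[C:9][Cl:5].[N:6]#[N:7]`?

As drawn, from left to right, this step is a loss of dinitrogen from a diazirine to a carbene.

Two bonds break, C9-N6 and C9-N7. No new pair of atoms is joined: the labelled atoms that are bonded on the right of the arrow are already bonded on the left. Both of the breaking bonds are drawn as single bonds between carbon and nitrogen.

How many molecules stand on each side? The left side holds one molecule, the diazirine. The right side holds two, the carbene and dinitrogen.

What does the ring of the reactant look like? It has three atoms, C9, N6 and N7. N6 and N7 are joined to each other by a double bond, and each of them is joined to C9 by a single bond. Neither nitrogen carries a substituent: the ring bonds are all that each of them has.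

What sits at the reacting carbon? C9 has four neighbours: N6, N7, Cl5 and a methylene carbon. That methylene carbon opens an unlabelled chain of two methylene groups that ends in a cyano group. C9 bears no hydrogen.

What is new on the right of the arrow? The ring is gone. N6-N7 rises to a triple bond in a separate molecule of dinitrogen, and these two nitrogens bear nothing else. C9 now has two neighbours, Cl5 and the methylene carbon, and it is the carbene centre of the other product.

What becomes of the remaining atoms? C9-Cl5 is drawn as a single bond on both sides of the arrow. The chain with its cyano group is drawn the same on both sides.

Both barriers count from the reactant at its lowest located minimum, at B3LYP-D3(BJ)/def2-SVP, with geometries and harmonic frequencies of that level, as an ideal gas at 298.15 K and 1 atm; in this class one molecule passes through the saddle point. From electronic to Gibbs free energy a barrier adds three changes: zero-point energy, thermal enthalpy, and entropy times minus the temperature. 33.4 kcal/mol in electronic energy, 31.0 kcal/mol in free energy: a correction of -2.4 kcal/mol. By itself the entropy term is -0.3 kcal/mol: on one molecule's way to the saddle point, translation and nearly all rotation stay as they were. 53 reactions of the class are counted: their median correction is -2.1 kcal/mol, and four of five run from -2.8 kcal/mol to -1.3 kcal/mol; here it lies inside that range. What to try on a further reaction of the class: take off 2.1 kcal/mol, allow a margin of 0.8 kcal/mol; at least four cases in five stayed inside that. What the median correction gives here, 31.3 kcal/mol, misses the computed 31.0 kcal/mol by 0.3 kcal/mol: inside the margin.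

How often such an estimate holds was counted on some computed cases of the class; for further cases it may hold less often.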